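How high is the barrier when one aromatic ring has to swing past its neighbour? Keep that question in mind, put the figures aside for now, and turn to the drawing, where every answer in this lesson begins. The neural network potential OrbMol v2 gave the energies and structures. You will see a set of structures, and your task in each is to find the single bond that joins two aromatic rings directly, then put a finger on the atoms at its ends. In each the step is a rotation around the bond between two aromatic rings, through the plane.

Start with compound P: `c1c(C(O)=O)ccc(c1)O[CH2:7][c:1]1c(-c2cn[nH]c2)o[n:5][c:3]1-[c:4]1[c:8](C(F)(F)[F:6])ccc[c:2]1Cl`. Here the bond C3-C4 joins an isoxazole to a benzene ring. Away from that bond, a pyrazole ring sits on the isoxazole, and a benzoic acid hangs from the same ring through an ether oxygen. What stands beside the bond? Next to the axis of compound P, C1 bears a methylene carbon, N5 is bare, C2 bears a chlorine and C8 bears a trifluoromethyl group. Which atoms meet as the rings pass? In the flat form of compound P C1 lines up with C8, and N5 with C2. How far does the ring turn? The twist about C3-C4 of compound P is about 75° in the first minimum, 11° in the transition structure and about 75° in the second minimum. Where is the tightest contact? Where C1 of compound P passes C8, H7···F6 closes to 2.02 Å at the saddle.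

Now take compound Q: `[n:13]1c(CC)c(N(CC2CC2)CC2CC2)n[c:14]([CH2:15]C)[c:10]1-[c:11]1[cH:12]cc(c[c:16]1Cl)Cl`. The bond C10-C11 joins a pyrazine to a benzene ring. The pyrazine also carries two ethyl groups and an amino nitrogen with two cyclopropylmethyl arms, and the benzene ring holds a further chlorine opposite the bond. Read the neighbours in the same way. Around C10-C11 of compound Q, N13 is bare, C14 bears a methylene carbon, C12 bears a hydrogen and C16 bears a chlorine. Now pair them off. In the flat form of compound Q C14 lines up with C12, and N13 with C16. The angle between the two ring planes of compound Q moves from about 75° through 3° at the saddle to about 70°. On the edge where C14 of compound Q faces C12, the closest contact at the saddle point is H15···H12 at 1.77 Å.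

Compound R comes last: `[c:17]1(-[c:20]2[c:19](F)cc(c[cH:24]2)C)[c:18]([CH2:21]Oc2c(cc(cc2F)C[C@@H](C(O)=O)C)F)c(C(F)(F)F)s[n:22]1`. The bond C17-C20 joins an isothiazole to a benzene ring that has a methyl group opposite the bond. The isothiazole also carries a trifluoromethyl group, and from it an ether oxygen leads to a difluorinated benzene ring with a propanoic acid chain. Do the same reading again. Of the four atoms beside the axis of compound R, C18 bears a methylene carbon, N22 is bare, C19 bears a fluorine and C24 bears a hydrogen. Going through the plane brings C18 of compound R past C24 and N22 past C19. The angle between the two ring planes of compound R moves from about 60° through 4° in the transition structure to about 55°. At the saddle point, where C18 of compound R meets C24, H21···H24 is down to 1.97 Å.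

Lay the drawings side by side and compare what lies beyond those rings. The molecules differ in more than the groups next to the axis. How, then, do the barriers rank, and which stands highest? The zero is the first minimum, in gas-phase electronic energy. The computation gives a barrier of 28.1 kcal/mol for compound P, and beside it stands a climb of 12.5 kcal/mol to the saddle point for compound Q. Then comes a climb of 5.4 kcal/mol to the saddle point for compound R. Each barrier comes from one starting conformer only. The end minus the start of compound P comes to 0.5 kcal/mol, and the two count as level. Each molecule has one computed saddle point here, and more may exist. The end minus the start of compound Q comes to 0.2 kcal/mol, and the two count as level. The potential imitates ωB97M-V/def2-TZVPD. The end of compound R lies 1.2 kcal/mol above the start. Put in order, the answer to the opening question reads like this. Ranked by rising barrier: compound R, compound Q, compound P.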